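`C/[N:2]=[N+:7](\C)[N-:6]C(=O)C(F)(F)F.CC(=O)O[CH:1]=[CH2:8]>>CC(=O)O[C@@H:1]1[N:2](C)[N:7](C)[N:6](C(=O)C(F)(F)F)[CH2:8]1`

`CC(=O)[N-:6]/[N+:7](C)=[N:2]/C.CC(=O)O[CH:1]=[CH2:8]>>CC(=O)O[C@H:1]1[N:2](C)[N:7](C)[N:6](C(C)=O)[CH2:8]1`

The two reactions shown share their class: either one, taken from left to right as drawn, is a 1,3-dipolar cycloaddition of an azimine to an alkene.

Both the trifluoroacetyl member and the acetyl member have the same alkene on the left-hand side, with a C1-C8 double bond, the acetoxy group on C1 and a methylene end at C8. The other reactant in each member is an azimine: a chain of three nitrogen atoms, N2, N7 and N6, with a methyl group on N2 and another on N7, a double bond N2-N7, a formal positive charge on N7 and a formal negative charge on N6. The right-hand side of each member is one molecule, and it carries no formal charges. Its ring is five-membered and holds three nitrogen atoms and two carbon atoms. Two bonds form: N2-C1 and N6-C8 are the new bonds of the ring. N2-N7 drops to a single bond, and C1-C8 drops to a single bond. The one group that is changed is the acyl group on N6: trifluoroacetyl in the trifluoroacetyl member, acetyl in the acetyl member. On both sides of each reaction this group is bonded directly to N6, an atom whose bond to C8 is new on the right-hand side.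

A difference of 1.0 kcal/mol or less is too close to call; above that, the lower reaction energy is the more negative or less positive one; the four numbers rest on the structures optimised in the gas phase; the level B3LYP-D3(BJ)/def2-SVP and electronic energy are common to the four reaction energies; a reaction energy is, for both members, the difference between the separate, relaxed molecules of the two sides, left-hand side subtracted from right-hand side. In the gas phase the reaction energy of the trifluoroacetyl member is -48.1 kcal/mol and that of the acetyl member -53.5 kcal/mol, so that the acetyl member lies 5.4 kcal/mol lower. The trifluoroacetyl member has a reaction energy of -41.8 kcal/mol in a conductor-like polarizable continuum model of acetonitrile, the acetyl member one of -47.6 kcal/mol: a difference of 5.8 kcal/mol, and the acetyl member lies lower. The difference, the acetyl member's reaction energy less the trifluoroacetyl member's, is itself a reaction energy: that of a formal exchange, the acetyl member's reaction run forwards and the trifluoroacetyl member's run backwards. The trifluoroacetyl member's reaction energy shifts by +6.3 kcal/mol between the gas phase and the conductor-like model of acetonitrile; the acetyl member's shifts by +5.9 kcal/mol; the difference between the two changes by 0.4 kcal/mol, from -5.4 kcal/mol to -5.8 kcal/mol. In this class, where 289 pairs of 214 reactions are counted, by size, reaction energies shift by 6.1 kcal/mol in the median and differences change by 1.0 kcal/mol; eight in ten differences change by no more than 1.7 kcal/mol; 224 pairs can be ranked in the gas phase, and in the conductor-like model of acetonitrile the ranking is unchanged in 193, reversed in 1 and lost, as too close, in 30; this pair is part of that count. In the case of one more pair from this class, the difference in the gas phase serves as the estimate in the conductor-like model of acetonitrile, to within 1.7 kcal/mol eight times out of ten; the lower member stays the lower in 193 of 224 pairs that can be ranked; the 1.0 kcal/mol of a difference compares with 6.1 kcal/mol for a reaction energy on its own: at least double; agreement between the two settings is counted; the accuracy of the continuum model is a separate matter. For this pair the rule is off by 0.4 kcal/mol, a miss within the 1.7 kcal/mol that covers eight pairs in ten; and the acetyl member keeps the lower reaction energy from the gas phase to the conductor-like model of acetonitrile.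

How often such an estimate holds was counted on some computed cases of the class; for further cases it may hold less often.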